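What could the forecaster see, and what was hidden from it? It had the two drawn molecules, the product, the list of bonds that change and the kind of energy asked for; it had no length, no bond order and no energy. The drawings say this much: partner A is `[CH2:7]=[CH:3][C:4](=[CH2:6])C`, which bears C3, C4, C6 and C7, and partner B is `CO/[CH:9]=[CH:8]/C#N`, which bears C8 and C9. Two bonds form, C7-C8 and C6-C9, and the reacting atoms make a ring of six atoms at the transition state, which is endo. The methyl group stands on C4, the methoxy group on C9 and the cyano group on C8.

How did the reasoning go from there? The forecaster reasoned that the methyl group on C4 enlarges the frontier lobe on the neighbouring end C6. It thought that the cyano group puts the accepting lobe of the other alkene mainly on C9. The forecaster inferred that these two lobes pair up, so that C6-C9 should be the tighter of the two contacts at the saddle point. It expected the methoxy group on C9 to keep the difference between the two lengths small. Both contacts were expected to be long, and the forecaster concluded that the transition state would be central. On the energy, the forecaster argued that the methoxy group pushes density back into the double bond that the cyano group depletes, so the barrier should exceed that of an alkene with the cyano group alone. It reasoned that joining two free molecules in the gas phase should cost entropy on top of that.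

What has to be known first is the geometry of the saddle point. The optimised structure has C7-C8 measuring 2.29 Å at the transition state. The forecast of 2.32 Å for C7-C8 is 0.03 Å longer than the calculated value and counts as a hit. And the other contact? In the same structure one finds C6-C9 measuring 2.13 Å. For this second bond, the forecast of 2.18 Å for C6-C9 is 0.05 Å longer than the calculated value and counts as a hit.

Lengths alone do not tell how far the bonding has come, and that calls for a definition: bond orders are Wiberg bond orders in the IAO basis and charges are IAO charges, at B3LYP-D3(BJ)/def2-SVP. By that count, C7-C8 has made 35% of its change in bond order at the transition state, and C6-C9 has made 43% of its change in bond order. Over both, on average the two forming bonds stand at 39% of their change in bond order. As to where the saddle point lies along the path, the blind forecast that the transition state would be central does not hold: this is an early transition state.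

What does reaching this geometry cost? A convention is needed before any energy: unless something else is named, an energy here is a free energy (low modes after Grimme, 1 M) at ωB97M-V/def2-TZVP on geometries from B3LYP-D3(BJ)/def2-SVP in the gas phase, and a barrier is counted from the separated molecules. How much hangs on the chosen functional? The answer is a spread: on the geometries optimised at B3LYP-D3(BJ)/def2-SVP, the saddle point's and those of the minima on both sides, the barrier in free energy (low modes after Grimme, 1 M) above the separated molecules in the gas phase comes to 33.6 kcal/mol at B3LYP-D3(BJ)/def2-SVP, 43.1 kcal/mol at B3LYP/6-31G(d), 39.2 kcal/mol at M06-2X/def2-TZVP, 37.3 kcal/mol at ωB97X-D/def2-SVP and 39.8 kcal/mol at ωB97M-V/def2-TZVP. The value to judge by is a barrier in free energy (low modes after Grimme, 1 M) above the separated molecules at ωB97M-V/def2-TZVP//B3LYP-D3(BJ)/def2-SVP in the gas phase that comes to 39.8 kcal/mol. Against that number, the blind forecast of 31.0 kcal/mol for the barrier in free energy (low modes after Grimme, 1 M) above the separated molecules at ωB97M-V/def2-TZVP//B3LYP-D3(BJ)/def2-SVP in the gas phase lies 8.8 kcal/mol under the calculated value.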